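Frontier orbital energies are the entry point to the step `C[C:8](C)=[S+:3][O-:5].COC[C:7]#[CH:4]>>COC[C:7]1=[CH:4][O:5][S:3][C:8]1(C)C`, in which partner A is `C[C:8](C)=[S+:3][O-:5]`, which bears S3, O5 and C8, and partner B is `[CH:4]#[C:7]COC`, which bears C4 and C7. The step drawn here, read from left to right, is a 1,3-dipolar cycloaddition of a sulfine (a thiocarbonyl oxide) to an alkyne. The calculation places the HOMO of partner A at -6.4 eV at B3LYP-D3(BJ)/def2-SVP and the LUMO of partner A at -1.8 eV at B3LYP-D3(BJ)/def2-SVP. Partner B has the HOMO of partner B at -7.4 eV at B3LYP-D3(BJ)/def2-SVP and the LUMO of partner B at 0.6 eV at B3LYP-D3(BJ)/def2-SVP. Which pairing of a filled with an empty orbital has the narrower gap? In the calculation, the gap from the HOMO of partner A to the LUMO of partner B at B3LYP-D3(BJ)/def2-SVP, 6.9 eV, is larger than the gap from the HOMO of partner B to the LUMO of partner A at B3LYP-D3(BJ)/def2-SVP, 5.6 eV.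

The drawn structures show what has to change. In partner A, C8 bears two methyl groups and is double-bonded to S3, which bears O5. In partner B, C7 bears the methoxymethyl group and C4 bears a hydrogen. Two bonds form, C8-C7 and O5-C4, and these close a five-membered ring of C8, C7, C4, O5 and S3. C8-S3 drops to a single bond, and C7-C4 is drawn as a double bond in the product. How long are the new bonds at the saddle point, how far has each come, and does one run ahead of the other?

The optimised structure has C8-C7 at 2.31 Å and O5-C4 at 2.05 Å at the transition state. By bond order is meant the Wiberg bond order in the IAO basis, by charge the IAO charge, at B3LYP-D3(BJ)/def2-SVP. The bond order of C8-C7 at the transition state, 0.31, and that of O5-C4, 0.35, are about the same. C8-C7 and O5-C4 are about equally far along at the transition state. The two forming bonds have made 31% of their change in bond order on average at the transition state, and the transition state is early. Over its length, the path runs in one stage. What of the bonds already present between the ring atoms? The saddle point has a bond order of 1.31 for C8-S3 at the transition state, a bond order of 2.45 for C7-C4 and a bond order of 1.13 for S3-O5. Has charge passed between the partners at this point? The calculation assigns a net charge of 0.00 e on partner A at the transition state and a net charge of 0.00 e on partner B at the transition state.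

What does it cost to reach this geometry? Here energies are given in electronic energy at PBE0-D3(BJ)/def2-SVP//B3LYP-D3(BJ)/def2-SVP in the gas phase and a barrier is counted from the separated molecules, unless something else is named. The calculation gives a barrier that comes to 13.7 kcal/mol in electronic energy above the separated molecules at PBE0-D3(BJ)/def2-SVP//B3LYP-D3(BJ)/def2-SVP in the gas phase. How is the cost shared between the partners? Bending them into shape divides as follows in the computed structures: the electronic distortion energy of partner A at B3LYP-D3(BJ)/def2-SVP in the gas phase, 15.3 kcal/mol, is larger than that of partner B, 10.2 kcal/mol. Distortion and interaction then combine: the 15.3 kcal/mol of electronic energy to distort partner A, the 10.2 kcal/mol of electronic energy to distort partner B and the electronic interaction energy of -11.3 kcal/mol between them add up to the barrier of 14.2 kcal/mol in electronic energy above the separated molecules at B3LYP-D3(BJ)/def2-SVP in the gas phase. The step ends, in the calculation, with a reaction energy of -68.2 kcal/mol in electronic energy between the separate, relaxed molecules of the two sides at PBE0-D3(BJ)/def2-SVP//B3LYP-D3(BJ)/def2-SVP in the gas phase. Oxidised sulfur needs a larger basis than def2-SVP. With the geometries unchanged, a better level, ωB97M-V/def2-TZVP, gives this step a barrier of 24.2 kcal/mol and a reaction energy of -49.2 kcal/mol.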